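In `Br[C@@H:5]1[CH:4]=[CH:9][CH2:7]1>>Br/[CH:5]=[CH:4]/[CH:9]=[CH2:7]`, a bromine atom and one hydrogen sit on C5, a ring carbon of the reactant. As drawn, from left to right, this step is an electrocyclic ring opening of a cyclobutene. The ring of the reactant holds four carbons: C5, C4, C9 and C7. C5 is its one stereocentre, with the configuration as drawn, and is bonded to the bromine atom, to its hydrogen and to the ring neighbours C4 and C7. C4 and C9 carry one hydrogen each and share the one double bond of the ring. C7 is a methylene carbon with two hydrogens, joined by single bonds to C9 and to C5. The bromine-bearing carbon thus stands directly next to the alkene carbon C4, and the methylene carbon stands next to the alkene carbon C9. The molecule carries no other substituent. Four bonds change between the drawn structures. C5-C7, the single bond between the bromine-bearing carbon and the methylene carbon, breaks, and the ring opens there. No bond forms between atoms that were unconnected in the reactant. C5-C4 rises to a double bond. C9-C7 rises to a double bond. C4-C9 drops to a single bond. The product, `[CH2:7]=[CH:9]/[CH:4]=[CH:5]/Br`, is an open chain of four carbons with two new double bonds: C5 now bears the bromine atom and one hydrogen as an alkene carbon, with the stereocentre gone, and C7 is a methylene end. The bromine atom and C9 are drawn trans across C5-C4. Counted from the reactant at its lowest located minimum; in this class one molecule passes through the saddle point; all at B3LYP-D3(BJ)/def2-SVP in the gas phase, the geometries and harmonic frequencies too. Zero-point energy is what a molecule's vibrations keep at absolute zero; a barrier takes in its change from starting point to saddle point. In electronic energy 31.1 kcal/mol, with zero-point energy 29.3 kcal/mol: this reaction's correction comes to -1.8 kcal/mol. 208 reactions counted for the class: a median correction of -1.8 kcal/mol, four in five between -2.1 kcal/mol and -1.6 kcal/mol. A margin of 0.3 kcal/mol around the electronic barrier less 1.8 kcal/mol took in at least four in five of these reactions: keep it for a further reaction. 31.1 kcal/mol less 1.8 kcal/mol leaves 29.3 kcal/mol; computed: 29.3 kcal/mol; the gap, 0.0 kcal/mol, lies inside the margin.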